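`CCC[C:7]#[C:2][CH2:4][O:9][S:6]C`

Five atoms, C7, C2, C4, O9 and S6, form the ring of reacting atoms at the saddle point of this step: `CCC[C:7]#[C:2][CH2:4][O:9][S:6]C>>CCC[C:7](=[C:2]=[CH2:4])[S@:6](C)=[O:9]`. As drawn, from left to right, this step is a [2,3]-sigmatropic rearrangement of a propargylic sulfenate to an allenyl sulfoxide.

The drawn structures show what has to change. In the reactant, a chain of three carbons stands on C7, and C7 is triply bonded to C2. C2 carries the methylene carbon C4, which is joined through O9 to S6, and S6 bears a methyl group. In the product, S6 stands on C7 and keeps its methyl group and O9, while C7, C2 and C4 make up an allene unit. One bond forms, C7-S6, and one breaks, C4-O9. As drawn, C2-C4 rises to a double bond, O9-S6 rises to a double bond, and C7-C2 goes from a triple to a double bond.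

The saddle point and the minima on both sides were optimised at B3LYP-D3(BJ)/def2-SVP. The levels M06-2X/6-31G(d) and ωB97M-V/def2-TZVP enter as single points on those geometries. The setting, unless another is named: electronic energy, B3LYP-D3(BJ)/def2-SVP, the gas phase, with a barrier measured from the reactant at its lowest located minimum. What does each of the two single-point levels do to the barrier of this step? And how high is the barrier at each of the three levels?

Taking the shifts in turn, from B3LYP-D3(BJ)/def2-SVP to M06-2X/6-31G(d)//B3LYP-D3(BJ)/def2-SVP the barrier, counted from the reactant at its lowest located minimum, rises by 7.2 kcal/mol; both barriers are in electronic energy in the gas phase. For the remaining level, from B3LYP-D3(BJ)/def2-SVP to ωB97M-V/def2-TZVP//B3LYP-D3(BJ)/def2-SVP the barrier, counted from the reactant at its lowest located minimum, moves by 0.6 kcal/mol: the two values count as about the same; both barriers are in electronic energy in the gas phase.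

The heights themselves come in the same order of levels, starting from the level of the geometries: on the geometries optimised at B3LYP-D3(BJ)/def2-SVP, the saddle point's and those of the minima on both sides, the barrier in electronic energy above the reactant at its lowest located minimum in the gas phase comes to 23.1 kcal/mol at B3LYP-D3(BJ)/def2-SVP, 30.3 kcal/mol at M06-2X/6-31G(d) and 23.7 kcal/mol at ωB97M-V/def2-TZVP.

Where does the product lie relative to the reactant at each of these levels? For the rearrangement to the allenyl sulfoxide, the calculation starts with a 6.6 kcal/mol reaction energy between the reactant and the product, each at its lowest located minimum, in electronic energy at B3LYP-D3(BJ)/def2-SVP in the gas phase. Next comes a 10.1 kcal/mol reaction energy between the reactant and the product, each at its lowest located minimum, in electronic energy at M06-2X/6-31G(d)//B3LYP-D3(BJ)/def2-SVP in the gas phase. The third entry is a -1.9 kcal/mol reaction energy between the reactant and the product, each at its lowest located minimum, in electronic energy at ωB97M-V/def2-TZVP//B3LYP-D3(BJ)/def2-SVP in the gas phase.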